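`Br[C:5]#[N+:6][O-:3].COC(=O)[C:2]#[C:8]C(F)(F)F`

Two bonds have to be made: C5-C2 forms and O3-C8 forms. The partners are `Br[C:5]#[N+:6][O-:3]`, in which C5 carries the bromine and O3 carries the formal negative charge next to the positively charged N6, and `COC(=O)[C:2]#[C:8]C(F)(F)F`, in which C2 bears the methyl ester group and C8 the trifluoromethyl group. The product is `COC(=O)[c:2]1[c:5](Br)[n:6][o:3][c:8]1C(F)(F)F`.

What do the drawn structures demand beyond the two new bonds? C5, N6 and O3 are three neighbouring atoms of one partner, and C2 and C8 are the two triple-bonded carbons of the other. Joining both ends closes a five-membered ring, with the bromine, the ester group and the trifluoromethyl group on three neighbouring ring carbons. The triple bonds C5-N6 and C2-C8 are drawn in the product as ring bonds of the new heterocycle.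

Three things remain open. Is there any stop on the way from the two partners to the ring? Where on the path does the transition state lie, and how high is it? And how do the two new bonds stand relative to each other at the top?

To speak of such things, some conventions are needed: the bond orders are of Wiberg's kind, in the IAO basis and the charges are IAO charges. As for the energies, the level is B3LYP-D3(BJ)/def2-SVP in the gas phase and the energies are given in electronic energy, unless something else is named; a barrier is counted from the complex of the two partners.

On the question of a stop on the way, the path has a single stage.

Now the place of the top. In the calculation, the transition state comes at 25% of the stretch of the path in which the bonds change, and judged by how far the bond changes have come, the transition state is early. At this saddle point the reacting atoms form a ring of five atoms.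

How do the two contacts compare there? C5-C2 and O3-C8 are about equally far along at the transition state.

How high is the top? The path itself has a barrier of 10.1 kcal/mol in electronic energy above the complex of the two partners at B3LYP-D3(BJ)/def2-SVP in the gas phase. A second energy on the same geometries gives a barrier of 12.1 kcal/mol in electronic energy above the complex of the two partners at ωB97M-V/def2-TZVP//B3LYP-D3(BJ)/def2-SVP in the gas phase.

Beyond the top, the thing to look at is the pair of contacts at the two ends of the three-atom partner, and where the energy stands relative to the starting complex. Partway through, at 52% of the stretch of the path in which the bonds change the electronic energy at B3LYP-D3(BJ)/def2-SVP in the gas phase is 0.6 kcal/mol below the complex of the two partners, with C5-C2 at 1.96 Å (bond order 0.61), O3-C8 at 1.97 Å (0.52).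

What remains is the end of the stretch. Here the lengths of the two new ring bonds and their bond orders tell what kind of bonds the ring has acquired, and the energy tells what the ring closure has paid back. Computed for this end, at 99% of that stretch the energy is -59.7 kcal/mol, with C5-C2 at 1.49 Å (bond order 1.16), O3-C8 at 1.40 Å (1.09).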